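What barrier and what reaction energy does each level of theory give for the step below, and how far does each barrier stand from the barrier at the level of the geometry?

In `CC[CH:8]=[N+:4]=[N-:2].FC(F)[C:1]#[CH:6]>>CC[C@H:8]1[N:4]=[N:2][C:1](C(F)F)=[CH:6]1`, an ethyl group and one hydrogen sit on C8, which is bonded to N4, and N4 is bonded to the terminal N2. N4 carries a formal plus charge and N2 a formal minus charge. On the other partner a difluoromethyl group sits on C1, and C6 carries one hydrogen. Two bonds form: C8-C6 and N2-C1. C8-N4 drops to a single bond, and C6-C1 is drawn triple on the left and double on the right. The product ring holds five atoms: C8, N4, N2, C1 and C6.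

The step drawn here, read from left to right, is a 1,3-dipolar cycloaddition of a diazo compound to an alkyne.

The saddle point and the minima on both sides were optimised at B3LYP-D3(BJ)/def2-SVP, and every other level is a single point on those geometries. At the saddle point the reacting atoms form a ring of five atoms. How high is the barrier at the level of the geometry? And what does each of the other levels give for these structures?

For the energies, unless the sentence names something else, read every energy as electronic energy at B3LYP-D3(BJ)/def2-SVP in the gas phase and every barrier as measured from the separated molecules. The calculation finds a barrier of 6.9 kcal/mol above the separated molecules, in electronic energy at B3LYP-D3(BJ)/def2-SVP in the gas phase. Take the remaining levels one functional after another, one basis set after another. The level that shares the functional of the geometry gives a barrier of 5.5 kcal/mol above the separated molecules, in electronic energy at B3LYP-D3(BJ)/6-31G(d)//B3LYP-D3(BJ)/def2-SVP in the gas phase. Of the three levels with the second functional, the first gives a barrier of 8.1 kcal/mol above the separated molecules, in electronic energy at M06-2X/6-31G(d)//B3LYP-D3(BJ)/def2-SVP in the gas phase. Its neighbour has a barrier of 9.1 kcal/mol above the separated molecules, in electronic energy at M06-2X/6-311+G(d,p)//B3LYP-D3(BJ)/def2-SVP in the gas phase. The third of the group has a barrier of 11.0 kcal/mol above the separated molecules, in electronic energy at M06-2X/def2-TZVP//B3LYP-D3(BJ)/def2-SVP in the gas phase. The level with the third functional comes out at a barrier of 10.0 kcal/mol above the separated molecules, in electronic energy at ωB97M-V/def2-TZVP//B3LYP-D3(BJ)/def2-SVP in the gas phase.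

What separates the two sides of the reaction, in the same order? The optimised structures have a reaction energy of -60.3 kcal/mol between the separate, relaxed molecules of the two sides, in electronic energy at B3LYP-D3(BJ)/def2-SVP in the gas phase. The companion basis set of that functional brings a reaction energy of -63.6 kcal/mol between the separate, relaxed molecules of the two sides, in electronic energy at B3LYP-D3(BJ)/6-31G(d)//B3LYP-D3(BJ)/def2-SVP in the gas phase. The group of three starts with a reaction energy of -65.8 kcal/mol between the separate, relaxed molecules of the two sides, in electronic energy at M06-2X/6-31G(d)//B3LYP-D3(BJ)/def2-SVP in the gas phase. Its next member has a reaction energy of -60.6 kcal/mol between the separate, relaxed molecules of the two sides, in electronic energy at M06-2X/6-311+G(d,p)//B3LYP-D3(BJ)/def2-SVP in the gas phase. Its third member has a reaction energy of -58.2 kcal/mol between the separate, relaxed molecules of the two sides, in electronic energy at M06-2X/def2-TZVP//B3LYP-D3(BJ)/def2-SVP in the gas phase. The third functional closes the series with a reaction energy of -62.7 kcal/mol between the separate, relaxed molecules of the two sides, in electronic energy at ωB97M-V/def2-TZVP//B3LYP-D3(BJ)/def2-SVP in the gas phase.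

How far does each barrier stand from that of the geometry's own level? For the shared functional, from B3LYP-D3(BJ)/def2-SVP to B3LYP-D3(BJ)/6-31G(d)//B3LYP-D3(BJ)/def2-SVP the barrier, counted from the separated molecules, falls by 1.4 kcal/mol; both barriers are in electronic energy in the gas phase. In the group of three, from B3LYP-D3(BJ)/def2-SVP to M06-2X/6-31G(d)//B3LYP-D3(BJ)/def2-SVP the barrier, counted from the separated molecules, rises by 1.2 kcal/mol; both barriers are in electronic energy in the gas phase. For its next member, from B3LYP-D3(BJ)/def2-SVP to M06-2X/6-311+G(d,p)//B3LYP-D3(BJ)/def2-SVP the barrier, counted from the separated molecules, rises by 2.2 kcal/mol; both barriers are in electronic energy in the gas phase. For its third member, from B3LYP-D3(BJ)/def2-SVP to M06-2X/def2-TZVP//B3LYP-D3(BJ)/def2-SVP the barrier, counted from the separated molecules, rises by 4.1 kcal/mol; both barriers are in electronic energy in the gas phase. For the third functional, from B3LYP-D3(BJ)/def2-SVP to ωB97M-V/def2-TZVP//B3LYP-D3(BJ)/def2-SVP the barrier, counted from the separated molecules, rises by 3.1 kcal/mol; both barriers are in electronic energy in the gas phase.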